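In `C[C:5](=[O:6])[N:1](C)[Si:2](C)(C)c1cccnc1>>C/[C:5]([O:6][Si:2](C)(C)c1cccnc1)=[N:1]\C`, the bond to be made is Si2-O6 and the bond to be broken is Si2-N1. The step drawn here, read from left to right, is a 1,3-shift of a silyl group from nitrogen to oxygen. The reactant is an amide of acetic acid. C5 is its carbonyl carbon: it bears a methyl group, a double bond to O6 and a single bond to N1. O6 is terminal, bonded to C5 alone. N1 is the amide nitrogen, and it carries three substituents: C5, a methyl group and Si2. Si2 has four neighbours: N1, two methyl groups and a pyridine ring. That six-membered ring is bonded to silicon through a ring carbon separated from the ring nitrogen by one further carbon atom. The drawn structures carry no formal charge on any atom, on either side of the reaction. In the product, Si2-O6 is the new bond, and O6 now links C5 to Si2. C5-O6 drops to a single bond, and N1-C5 rises to a double bond. N1 now bears C5 and its methyl group. Across that double bond, as drawn, the methyl group on C5 stands on the same side as the methyl group on N1, and O6 stands on the opposite side. Si2 now bears O6, its two methyl groups and the pyridine ring.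

Barriers from the reactant at its lowest located minimum, in electronic energy, in the gas phase, on geometries optimised at B3LYP-D3(BJ)/def2-SVP. From B3LYP/def2-SVP to B3LYP-D3(BJ)/def2-SVP this step's barrier goes from 16.3 kcal/mol to 16.9 kcal/mol: by +0.6 kcal/mol. Of its class 77 steps are computed alike: for them that move has a median of +1.0 kcal/mol, and eight of ten lie between +0.5 kcal/mol and +1.5 kcal/mol: this step lies inside that span. For a next step of this class computed alike: add the class's median to the barrier at B3LYP/def2-SVP and allow for 0.5 kcal/mol: so near the sum came to the barrier at B3LYP-D3(BJ)/def2-SVP in eight of ten or more of these steps. On this step itself 16.3 kcal/mol with the median added gives 17.3 kcal/mol, 0.4 kcal/mol from the 16.9 kcal/mol at B3LYP-D3(BJ)/def2-SVP: within that allowance.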